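`CC[C:9](C(=O)OC)=[N+:5]=[N-:2].C[C:8]#[C:1]Br`

Let us write one change on the board: the group on C9 is ethyl in one diazo ester, `CC[C:9](=[N+:5]=[N-:2])C(=O)OC`, and vinyl in the other, `C=C[C:9](=[N+:5]=[N-:2])C(=O)OC`. Both groups have two carbons, joined by a single bond in the ethyl group and by a double bond in the vinyl group. Everything else stays as it is: the ester group on C9, the nitrogens N5 and N2, and the partner, the bromoalkyne `CC#CBr`.

We read the step off the labels, here for the ethyl case: `CC[C:9](C(=O)OC)=[N+:5]=[N-:2].C[C:8]#[C:1]Br>>CC[C@:9]1(C(=O)OC)[N:5]=[N:2][C:1](Br)=[C:8]1C`. C9 bonds to C8 and N2 bonds to C1, so a ring of five atoms closes, made of C9, N5, N2, C1 and C8. C9-N5 drops to a single bond, and C8-C1 drops to a double bond. The group we changed sits directly on C9, an atom that gains a bond. N2 lies two bonds away from C9, along the diazo unit.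

What does the swap do to the barrier? What happens at C9-C8, right beside the group, and what happens at N2-C1?

Before any energy goes on the board, a convention: unless something else is named, an energy here is an electronic energy at ωB97M-V/def2-TZVP on geometries from B3LYP-D3(BJ)/def2-SVP in the gas phase, and a barrier is counted from the separated molecules. In the calculation, going from the vinyl member to the ethyl member lowers the barrier in electronic energy above the separated molecules at ωB97M-V/def2-TZVP//B3LYP-D3(BJ)/def2-SVP in the gas phase by 2.5 kcal/mol, from 20.8 kcal/mol to 18.3 kcal/mol.

Now the two transition states, one bond at a time. Bond orders are Wiberg bond orders in the IAO basis, at B3LYP-D3(BJ)/def2-SVP. We start at C9-C8, the new bond on the atom that carries the group, and we ask how long it is in each case. The optimised structures show 2.34 Å for C9-C8 and 2.23 Å for N2-C1 at the transition state of the ethyl member, beside 2.36 Å for C9-C8 and 2.15 Å for N2-C1 at the transition state of the vinyl member. And how much of its change in bond order has each new bond made? The two members are about the same in the C9-C8 distance, the share of its change in bond order that C9-C8 has made and the share of its change in bond order that N2-C1 has made, all at the transition state.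

We move along the diazo unit to N2 and its partner C1. How do the two contacts compare? N2-C1 at the transition state of the ethyl member, 2.23 Å, is longer than that bond at the transition state of the vinyl member, 2.15 Å.

Within the vinyl member, how do the two new bonds stand against each other? At the transition state of the vinyl member, N2-C1 and C9-C8 are about equally far along. And where on the path do these saddle points sit? The transition state is early in both members.

Beyond the saddle point stands the closed ring, and there the reaction energy in electronic energy between the separate, relaxed molecules of the two sides at ωB97M-V/def2-TZVP//B3LYP-D3(BJ)/def2-SVP in the gas phase for the vinyl member, -47.3 kcal/mol, is higher than that for the ethyl member, -53.6 kcal/mol.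

Does the N2-C1 distance at the transition state go along with the barrier here?

In this pair the lower barrier in electronic energy above the separated molecules at ωB97M-V/def2-TZVP//B3LYP-D3(BJ)/def2-SVP in the gas phase goes with the longer N2-C1 distance at the transition state.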